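Notes on the regiochemistry fork. Start with the dipole, `Fc1cccc([C:4]#[N+:1][O-:8])c1`: a fluorophenyl ring sits on C4, C4 is triple-bonded to N1, and N1 carries O8, with the formal plus charge on N1 and the formal minus charge on O8. The fluorine stands meta to the ring carbon that bears C4. The other molecule is `FC(F)(F)[C:3]#[CH:2]`: a carbon-carbon triple bond between C3 and C2, with the trifluoromethyl group on C3 and a hydrogen on C2. So each reacting end has its own neighbour: C4 has the aryl ring, O8 has N1, C3 has the trifluoromethyl group, C2 has hydrogen.

C4 and O8 have to bond to the two ends of the alkyne, and there are two ways to pair them. The substituted carbon at oxygen path is drawn as `Fc1cccc([C:4]#[N+:1][O-:8])c1.FC(F)(F)[C:3]#[CH:2]>>Fc1cccc(-[c:4]2[n:1][o:8][c:3](C(F)(F)F)[cH:2]2)c1`. There C4-C2 forms and O8-C3 forms, which leaves the trifluoromethyl group on the ring carbon bonded to O8 and the hydrogen on the carbon bonded to C4. The substituted carbon at carbon path is drawn as `Fc1cccc([C:4]#[N+:1][O-:8])c1.FC(F)(F)[C:3]#[CH:2]>>Fc1cccc(-[c:4]2[n:1][o:8][cH:2][c:3]2C(F)(F)F)c1`. There C4-C3 forms and O8-C2 forms, which puts the trifluoromethyl group on the carbon bonded to C4 and leaves the hydrogen on the carbon bonded to O8. Each path makes one new carbon-carbon bond and one new carbon-oxygen bond. Each drawn product is a five-membered ring.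

The forecaster reasoned that the trifluoromethyl group would pull the alkyne down in energy. It reasoned that this would put the larger empty-orbital lobe on C2, and that O8 would then prefer C2. The forecaster judged that this electronic preference would be weak because the group would act through the sigma framework. The forecaster pictured the aryl ring and the three fluorines getting in each other's way on adjacent ring atoms along the substituted carbon at carbon path. The substituted carbon at oxygen path should keep the two groups on opposite sides of the ring. The forecaster judged that this relief would decide the matter. The forecaster expected that the substituted carbon at oxygen path would have the lower barrier, by a gap that it named in advance.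

One convention for these notes: unless something else is named, barriers are counted from the separated molecules and given in electronic energy, in the gas phase, at ωB97M-V/def2-TZVP//B3LYP-D3(BJ)/def2-SVP. The blind forecast that the substituted carbon at oxygen path would have the lower barrier does not hold: the barrier in electronic energy above the separated molecules at ωB97M-V/def2-TZVP//B3LYP-D3(BJ)/def2-SVP in the gas phase on the substituted carbon at carbon path, 11.0 kcal/mol, is lower than that on the substituted carbon at oxygen path, 12.8 kcal/mol. Now the size of the gap. The blind forecast of 1.5 kcal/mol for the gap by which the substituted carbon at oxygen path would lie below the other, both barriers taken in electronic energy above the separated molecules at ωB97M-V/def2-TZVP//B3LYP-D3(BJ)/def2-SVP in the gas phase, came out 3.3 kcal/mol too large. Put as one number, the barrier in electronic energy above the separated molecules at ωB97M-V/def2-TZVP//B3LYP-D3(BJ)/def2-SVP in the gas phase of the substituted carbon at carbon path lies 1.8 kcal/mol below that of the substituted carbon at oxygen path. The substituted carbon at carbon path is favoured over the substituted carbon at oxygen path, of the paths computed.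

Next, what the two saddle points look like. On both, the reacting atoms form a ring of five atoms. The bond orders are of Wiberg's kind, in the IAO basis and the charges are IAO charges, at B3LYP-D3(BJ)/def2-SVP. Progress along each path comes first. The transition state is early in both paths. The two paths are about the same in the mean share of their change in bond order that the two forming bonds have made, the charge on C4 and the charge on O8, all at the transition state.

How even is the bond making on each path? The synchronicity at the transition state of the substituted carbon at carbon path, 0.99, is larger than that at the transition state of the substituted carbon at oxygen path, 0.87. Bond by bond, O8-C2 and C4-C3 are about equally far along at the transition state of the substituted carbon at carbon path.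

The carbons of the former alkyne are the next thing to read. Here I note C2 with a charge of -0.19 e at the transition state of the substituted carbon at oxygen path next to C3 with a charge of -0.06 e. At those same carbons, the rival saddle point gives C3 with a charge of -0.15 e at the transition state of the substituted carbon at carbon path next to C2 with a charge of -0.11 e.

Past the saddle points lie the two products. How far down do they sit? The reaction energy in electronic energy between the separate, relaxed molecules of the two sides at ωB97M-V/def2-TZVP//B3LYP-D3(BJ)/def2-SVP in the gas phase on the substituted carbon at carbon path, -88.8 kcal/mol, is lower than that on the substituted carbon at oxygen path, -86.9 kcal/mol. Last, a second pair of barriers. The barrier in electronic energy above the separated molecules at B3LYP-D3(BJ)/def2-SVP in the gas phase on the substituted carbon at oxygen path, 9.0 kcal/mol, is higher than that on the substituted carbon at carbon path, 7.2 kcal/mol.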